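Question: for `C/[CH:7]=[C:4](/O)[C:9](=O)[CH2:8]C>>C[CH:7]([C:4](O)=[C:9]=O)[CH2:8]C`, how high is the barrier, how long are the two changing carbon-carbon bonds at the saddle point, and where does the saddle point stand between the two sides?

The forecaster could see the two drawn structures, the list of bonds that change, and the level and medium that were asked for. It could see no geometry, no energy and no bond order. The reactant is `C/[CH:7]=[C:4](/O)[C:9](=O)[CH2:8]C`, the product `C[CH:7]([C:4](O)=[C:9]=O)[CH2:8]C`. In the reactant the methylene carbon C8 of the ethyl group is bonded to the carbonyl carbon C9, and C9 is bonded to C4, which bears the hydroxyl group and a double bond to C7. In the product C8 is bonded to C7. Between the two pictures C8-C7 forms and C8-C9 breaks. The reacting atoms C8, C9, C4 and C7 make up a ring of four atoms at the transition state.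

The forecaster reasoned that an alkyl group moving from one terminus of a three-carbon unit to the other would be disfavoured by orbital symmetry. The forecaster pictured a transition state like a weakly bound pair of fragments, and it thought that C8 would be partly radical-like beside a delocalised remainder. It reasoned that the hydroxyl group and the carbonyl oxygen could help that remainder somewhat, but that they could not make up for giving up a carbon-carbon single bond while the new one was immature. From this the forecaster expected a barrier of the size it thought typical of alkyl shifts akin to homolysis. The forecaster judged the product to be the costlier side, so it expected a late transition state. C8 should then stand closer to C7 than to C9, with both distances expected where a carbon-carbon bond is partly made.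

Now the geometry of the saddle point, where the calculation gives C8-C7 at 2.29 Å and C8-C9 at 2.13 Å at the transition state. The forecast that C8 would stand closer to C7 than to C9 does not hold. A word on terms: by bond order is meant the Wiberg bond order in the IAO basis, by charge the IAO charge, at B3LYP-D3(BJ)/def2-SVP on the data set's geometries. For the two bonds to the migrating carbon the calculation gives a bond order of 0.38 for C8-C7 at the transition state and a bond order of 0.41 for C8-C9. On each bond's share of its change: C8-C7 stands at 38% of its change in bond order, and C8-C9 stands at 59% of its change in bond order. On the pair as a whole: the two forming and breaking bonds have made 48% of their change in bond order on average. The two bonds of the backbone show a bond order of 1.38 for C9-C4 and a bond order of 1.27 for C4-C7. The charges come out as -0.33 e on C8 and 0.32 e on C9.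

The question of height needs a convention: what follows is electronic energy at B3LYP-D3/TZVP in the gas phase wherever nothing else is named, with each barrier counted from the reactant as the data set optimised it on its own. Bond orders and charges are ours, at B3LYP-D3(BJ)/def2-SVP on the geometries of the RGD1 data set; the energies are that set's own, at B3LYP-D3/TZVP; the set assigned the saddle point to this reaction with a trained classifier, and it reports no path followed from it at a DFT level. For the forward direction the calculation gives a 93.1 kcal/mol barrier in electronic energy at B3LYP-D3/TZVP in the gas phase (above the reactant as the data set optimised it on its own). Between the two sides it gives a 20.1 kcal/mol reaction energy in electronic energy at B3LYP-D3/TZVP in the gas phase (between the molecules of the two sides, each as the data set optimised it on its own). For the way back it gives a reverse barrier in electronic energy at B3LYP-D3/TZVP in the gas phase (above the product as the data set optimised it on its own) that comes to 73.0 kcal/mol.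

The verdicts, item by item. On the height: the blind forecast of 58.0 kcal/mol for the barrier in electronic energy at B3LYP-D3/TZVP in the gas phase (above the reactant as the data set optimised it on its own) lies 35.1 kcal/mol under the calculated value. On the place of the saddle point: the blind forecast that the transition state would be late does not hold: this is a central transition state. On the forming bond: the blind forecast of 2.15 Å for C8-C7 at the transition state is 0.14 Å shorter than the calculated value and counts as a hit. On the breaking bond: the forecast of 2.22 Å for C8-C9 is 0.09 Å longer than the calculated value and counts as a hit.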